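How does the oxygen on sulfur reach the far methylene carbon in this molecule, and how high is the climb?

Good question, and the drawing is the place to begin, so let us take it slowly, atom by atom. The reaction with its labels is `C[S@:5]([CH2:4][C:1](c1cccc(C#N)c1)=[CH2:9])=[O:8]>>C[S:5][O:8][CH2:9][C:1](c1cccc(C#N)c1)=[CH2:4]`. On the left, S5 carries a methyl group, the oxygen O8 and the methylene carbon C4. C4 is joined to C1, and C1 bears the aromatic ring, whose cyano group stands meta to C1. C1 is also double-bonded to the terminal methylene carbon C9. On the right, S5 keeps its methyl group and is joined to O8, O8 is joined to C9, and C4 is now the terminal methylene carbon, double-bonded to C1. The aromatic ring and its cyano group stay as they are, and neither side carries a formal charge as drawn. The sulfur on the left is drawn with a set configuration; the sulfur on the right is drawn with none.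

The drawing asks for C9-O8 to form and C4-S5 to break. Around them, C1-C4 rises to a double bond, C9-C1 drops to a single bond, and S5-O8 drops to a single bond. Go round S5, C4, C1, C9 and O8 and you pass five atoms; at the transition state these reacting atoms form a ring.

As drawn, from left to right, this step is a [2,3]-sigmatropic rearrangement of an allylic sulfoxide or selenoxide (the Mislow-Evans type).

We need two conventions before we follow the path. Unless something else is named, an energy here is an electronic energy at B3LYP-D3(BJ)/def2-SVP in the gas phase, and a barrier is counted from the minimum at the reactant end of the path. By bond order is meant the Wiberg bond order in the IAO basis, by charge the IAO charge. The path has a single stage.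

Where does the transition state lie? The transition state comes at 49% of the stretch of the path in which the bonds change. Look there at C9-O8 and C4-S5. 49% into the stretch of the path in which the bonds change, the electronic energy at B3LYP-D3(BJ)/def2-SVP in the gas phase stands at 11.8 kcal/mol above the minimum at the reactant end of the path; C9-O8 is 2.06 Å long (bond order 0.37), C4-S5 is 2.45 Å long (0.38).

How high is the barrier? The calculation gives a barrier in electronic energy above the minimum at the reactant end of the path at B3LYP-D3(BJ)/def2-SVP in the gas phase that comes to 11.8 kcal/mol. Right beside it stands a barrier in electronic energy above the minimum at the reactant end of the path at ωB97M-V/def2-TZVP//B3LYP-D3(BJ)/def2-SVP in the gas phase that comes to 24.3 kcal/mol.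

How far have the forming and breaking bonds come at that saddle point? The two forming and breaking bonds have made 45% of their change in bond order at the transition state, on average: by that measure (under 40% early, over 60% late) it is central; where it lies on the way, in per cent of the stretch, is another measure.

Stay with C9-O8 and C4-S5 at one more point, on the descent. 74% into the stretch of the path in which the bonds change, the electronic energy at B3LYP-D3(BJ)/def2-SVP in the gas phase stands at 5.9 kcal/mol above the minimum at the reactant end of the path; C9-O8 is 1.69 Å long (bond order 0.72), C4-S5 is 2.63 Å long (0.17).

At 74% of that stretch the path is not yet at its end: the energy there lies 16.8 kcal/mol above the minimum at the product end of the path. The calculation finds a reaction energy of -10.9 kcal/mol in electronic energy between the minima at the two ends of the path at B3LYP-D3(BJ)/def2-SVP in the gas phase. Oxidised sulfur needs a larger basis than def2-SVP. With the geometries unchanged, a better level, ωB97M-V/def2-TZVP, gives this step a reaction energy of +0.1 kcal/mol. By experiment, the equilibrium between an allylic sulfoxide and its sulfenate usually lies on the side of the sulfoxide.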